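What changes between the two sides of this step, bond by bond?

Begin with the drawing, where the groups on the reacting atoms can be read directly: the reactant is `C[S:4][O:7][C:8]1([C:1]#[C:2]CC#N)CCCC1` and the product is `C[S@@:4](=[O:7])[C:2](CC#N)=[C:1]=[C:8]1CCCC1`.

As drawn, from left to right, this step is a [2,3]-sigmatropic rearrangement of a propargylic sulfenate to an allenyl sulfoxide.

In the reactant, C8 is a carbon of a cyclopentane ring, and it carries O7 and the alkyne carbon C1. O7 is bonded to S4, and S4 bears a methyl group. C1 is triple-bonded to C2, and C2 bears a methylene group that carries the cyano group. The atoms S4, O7, C8, C1 and C2 make up a chain of five.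

In the product, S4 bears the methyl group, a double-bonded O7 and C2, and it is drawn as a stereocentre with a defined configuration. C2 is double-bonded to C1, and C1 is double-bonded to the ring carbon C8, which gives an allene.

C2-S4 is the new bond, and it joins the two ends of the chain. C8-O7 breaks. C2-C1 drops to a double bond. C1-C8 rises to a double bond, and O7-S4 rises to a double bond.

Reaction energies are differences between the reactant and the product, each at its lowest located minimum; the geometries come from B3LYP-D3(BJ)/def2-SVP and stay the same at both levels; all energies are electronic energies in the gas phase.

This step's reaction energy reads 3.2 kcal/mol at B3LYP-D3(BJ)/def2-SVP and -9.5 kcal/mol at B3LYP-D3(BJ)/def2-TZVP; that is a shift of -12.7 kcal/mol; the two levels give the reaction energy opposite signs.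

Within the class, over 138 counted steps, the shift has its median at -11.8 kcal/mol; -13.0 kcal/mol to -11.2 kcal/mol holds eight of ten; not among those counted, this step lies inside that span.

Given a further step of the class, take 11.8 kcal/mol off its reaction energy at B3LYP-D3(BJ)/def2-SVP to estimate the one at B3LYP-D3(BJ)/def2-TZVP, usually to within 1.2 kcal/mol (how far that span reaches from its median); that margin is on the change of level alone.

This step by the rule: 3.2 kcal/mol less 11.8 kcal/mol comes to -8.6 kcal/mol; the calculation at B3LYP-D3(BJ)/def2-TZVP has -9.5 kcal/mol, a gap of 0.9 kcal/mol, inside the margin; without the median shift the two values lie 12.7 kcal/mol apart.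

How often such an estimate holds was counted on some computed cases of the class; for further cases it may hold less often.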